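`N[C:8](N)=[C:5](N)N[CH:2]=O`

Reading outward from the double bond, C8 carries two amino groups, C5 carries one amino group and a nitrogen that ties it to a formyl group, and C2 is the formyl carbon, with its oxygen and its hydrogen H2. The step as drawn is `N[C:8](N)=[C:5](N)N[CH:2]=O>>N[CH:8](N)[C@:5]1(N)N[C:2]1=O`. This step is classed by the bonds that change in it: a carbon-carbon bond forms, a carbon-hydrogen bond forms, a carbon-hydrogen bond breaks and a carbon-carbon double bond becomes a single bond; the other members are steps that start from one molecule, taken from a public data set and computed anew, that share this pattern. In the steps of one class the same bonds change and the same ones share an atom; the members have at most 9 non-hydrogen atoms. The reactant is one open-chain molecule, with nitrogen on all four positions of the C5-C8 double bond. Two bonds form and one breaks, and all three involve the formyl carbon or its hydrogen. H2 passes from the formyl carbon to the far end of the double bond: the C2-H2 bond breaks and the C8-H2 bond forms. In the same step C2 bonds to C5, and the C5-C8 double bond drops to a single bond. At the saddle point the reacting atoms form a ring of four atoms, made up of C2, H2, C8 and C5. The product, an isomer of the reactant, has a new three-membered ring of C5, C2 and the nitrogen between them, with the carbonyl group of C2 as part of that ring. C5 is now a stereocentre, and C8 is a saturated carbon bearing the former H2. Counted from the minimum at the reactant end of the path: electronic energies, gas phase, geometries from B3LYP-D3(BJ)/def2-SVP throughout. -0.6 kcal/mol: by so much this step's barrier moves from B3LYP/def2-SVP, 90.3 kcal/mol, to B3LYP-D3(BJ)/def2-SVP, 89.7 kcal/mol. The class's own record, 53 steps computed alike: a median move of +0.1 kcal/mol, eight of ten from -0.6 kcal/mol to +0.7 kcal/mol: this step lies at the lower edge of that span. In the median the class hardly moves, by +0.1 kcal/mol: what matters is the allowance; the barrier at B3LYP-D3(BJ)/def2-SVP of a next step computed alike is estimated by its barrier at B3LYP/def2-SVP with the class's median added, give or take 0.7 kcal/mol: of the steps counted, eight of ten or more bear that out. This step's own barriers, 90.3 kcal/mol at B3LYP/def2-SVP and 89.7 kcal/mol at B3LYP-D3(BJ)/def2-SVP, differ by 0.6 kcal/mol; with the median added the sum reads 90.4 kcal/mol and misses by 0.7 kcal/mol: within the allowance; here the barrier at B3LYP/def2-SVP taken as it is lies nearer than the sum. This step is one of the 53 steps counted.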